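The groups on the reacting atoms can be read straight off the drawing: `C[S:8]C1CC1.N#Cc1cccc([C:4](=[O:9])[O:3][OH:6])c1>>C[S@:8](C1CC1)=[O:6].N#Cc1cccc([C:4]([OH:9])=[O:3])c1`. As drawn, from left to right, this step is an oxidation of a sulfide or thiophene at sulfur by a peracid.

S8, the reacting atom of the sulfide `C[S:8]C1CC1`, carries two carbon groups, a methyl group and a cyclopropyl ring. The ring is joined to S8 through one of its ring carbons. The partner, `N#Cc1cccc([C:4](=[O:9])[O:3][OH:6])c1`, is a benzene ring with two substituents, a cyano group and the peracid group, and one ring carbon stands between the two positions that bear them. C4 is the carbon of the peracid group and is bonded directly to the benzene ring. It holds O9 by a double bond and O3 by a single bond. From O3 the chain runs on to O6, and O6 bears H6. The reacting atoms of this molecule are therefore a chain from C4 through O3 and O6 to H6, with O9 as a second oxygen on C4.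

Two bonds form and two break. S8-O6 forms and the O6-O3 bond breaks, which gives a sulfoxide, drawn with one defined configuration at S8. S8 keeps its methyl group and its cyclopropyl ring. The O6-H6 bond breaks and H6-O9 forms. On the carbon of the peracid group, C4-O9 drops to a single bond and O3-C4 rises to a double bond. This leaves a carboxylic acid whose hydroxyl oxygen is O9, on a benzene ring that still carries its cyano group.

Electronic energies in the gas phase, barriers from the complex of the two partners; both levels on geometries from B3LYP-D3(BJ)/def2-SVP. The two molecules first bind to a complex that lies 10.5 kcal/mol below them at B3LYP-D3(BJ)/def2-SVP; the saddle point lies above that complex and 0.9 kcal/mol below the separated molecules: hence the barriers here count from the complex. The depth of the complex is no sharp number here: in a double-zeta basis close partners borrow each other's basis functions, and that lowers both the complex and the transition state by a few kcal/mol against the separated molecules. Between B3LYP-D3(BJ)/def2-SVP and B3LYP-D3(BJ)/def2-TZVP this step's barrier moves by -1.8 kcal/mol: from 9.6 kcal/mol to 7.8 kcal/mol. The 75 steps of its class computed alike show -3.3 kcal/mol in the median for that change, eight of ten between -4.7 kcal/mol and -2.0 kcal/mol: this step lies over the upper end of that span. Add the class's median to a barrier at B3LYP-D3(BJ)/def2-SVP: in eight of ten or more of these steps the sum lay within 1.4 kcal/mol of the barrier at B3LYP-D3(BJ)/def2-TZVP; on a next step of the class allow for as much. For this step the sum did not come within the allowance: 6.3 kcal/mol, 1.5 kcal/mol from its barrier at B3LYP-D3(BJ)/def2-TZVP; taken as it is, the barrier at B3LYP-D3(BJ)/def2-SVP misses that at B3LYP-D3(BJ)/def2-TZVP by 1.8 kcal/mol; this step is itself among the 75 steps counted.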